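`C[C:6]([O:8][C@H:1](c1ccco1)[CH:4]=[CH2:7])=[CH2:5]`

What does changing the group on C1 alter at the transition state: the bond that C1 loses, the bond that forms elsewhere, or neither?

Start from the structures. The 2-furyl member reacts as drawn here: `C[C:6]([O:8][C@H:1](c1ccco1)[CH:4]=[CH2:7])=[CH2:5]>>C[C:6](=[O:8])[CH2:5][CH2:7]/[CH:4]=[CH:1]/c1ccco1`. The 3-chlorophenyl member, `[CH2:7]=[CH:4][C@H:1]([O:8][C:6](=[CH2:5])C)c1cccc(Cl)c1`, differs from `[CH2:7]=[CH:4][C@H:1]([O:8][C:6](=[CH2:5])C)c1ccco1` in one group and in nothing else. In both, C5-C7 forms and O8-C1 breaks, while C6-O8 and C1-C4 rise to double bonds and C4-C7 and C5-C6 drop to single bonds. The varied group sits directly on C1, an atom that loses a bond. C4 stands between C1 and C7, and the oxygen O8 links C1 to C6.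

Three things have to be known before anything can be claimed. Does the barrier respond to the change at all? Does the response show at C1? Does it reach the new bond?

The barrier comes first, and for that the energies need a footing: the level is ωB97M-V/def2-TZVP//B3LYP-D3(BJ)/def2-SVP in the gas phase, the energies are given in electronic energy and a barrier is counted from the reactant at its lowest located minimum, unless something else is named. In the calculation, going from the 2-furyl member to the 3-chlorophenyl member raises the barrier in electronic energy above the reactant at its lowest located minimum at ωB97M-V/def2-TZVP//B3LYP-D3(BJ)/def2-SVP in the gas phase by 1.4 kcal/mol, from 28.6 kcal/mol to 30.0 kcal/mol.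

Where in the structure does the difference appear? Saying how far a bond has moved needs a scale, and here bond orders are Wiberg bond orders in the IAO basis, at B3LYP-D3(BJ)/def2-SVP. Take O8-C1, the bond that C1 loses. The optimised saddle point of the 2-furyl member has C5-C7 at 2.55 Å and O8-C1 at 1.95 Å at the transition state of the 2-furyl member, and that of the 3-chlorophenyl member has C5-C7 at 2.48 Å and O8-C1 at 1.92 Å at the transition state of the 3-chlorophenyl member. The two members are about the same in the O8-C1 distance and the mean share of their change in bond order that the two forming and breaking bonds have made, all at the transition state.

Then comes C5-C7, the bond that forms. In the optimised structures, C5-C7 at the transition state of the 3-chlorophenyl member, 2.48 Å, is shorter than that bond at the transition state of the 2-furyl member, 2.55 Å.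

Which of the two bonds has come further within each member? At the transition state of the 2-furyl member, C5-C7 is less advanced than O8-C1, and at the transition state of the 3-chlorophenyl member, C5-C7 is less advanced than O8-C1. How evenly do the two bonds change? In the calculation, the synchronicity at the transition state of the 2-furyl member, 0.56, is smaller than that at the transition state of the 3-chlorophenyl member, 0.63. Where on the path do the saddle points stand? Computed for the pair, the transition state is early in both members.

A sceptic also asks where each step ends. In the computed energies, the reaction energy in electronic energy between the reactant and the product, each at its lowest located minimum at ωB97M-V/def2-TZVP//B3LYP-D3(BJ)/def2-SVP in the gas phase for the 3-chlorophenyl member, -21.8 kcal/mol, is higher than that for the 2-furyl member, -25.0 kcal/mol.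

Does the gap between the barriers appear at the level of the geometries too? There, the barrier in electronic energy above the reactant at its lowest located minimum at B3LYP-D3(BJ)/def2-SVP in the gas phase for the 3-chlorophenyl member, 24.3 kcal/mol, is higher than that for the 2-furyl member, 21.2 kcal/mol.

Does the barrier go along with the C5-C7 distance at the transition state?

In this pair the lower barrier in electronic energy above the reactant at its lowest located minimum at ωB97M-V/def2-TZVP//B3LYP-D3(BJ)/def2-SVP in the gas phase goes with the longer C5-C7 distance at the transition state.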